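First reaction: `N[O:10][c:7]1[cH:6][c:9]1=O>>N[O:10][C:9](=O)[C:7]#[CH:6]`. Second reaction: `C[CH:12](OC(O)[C:2](O)=[O:11])[OH:4]>>C[C:12](OC(O)[CH:2](O)[OH:11])=[O:4]`.

Which barrier stands higher, the one for opening the cyclopropenone ring or the one for passing two hydrogens across the hemiacetal acid, and what happens to the gap between them on the way from electronic energy to free energy?

Start with the three-membered ring. The cyclopropenone has three ring carbons: C9 carries the carbonyl oxygen, C6 carries a hydrogen, and C7 carries O10. The substituent on the ring is an aminooxy group, with O10 bonded to C7 on one side and to the amino nitrogen on the other. The unsaturated ring bond runs between C7 and C6, and C9 is joined to both.

Now the changes. C9-O10 forms. O10-C7 breaks. C9-C6 breaks. Tally for the cyclopropenone: one bond forms and two break, and C7-C6 counts in neither, though it ends as a carbon-carbon triple bond. The reacting atoms form a ring of four atoms at the transition state. The three-membered ring is gone in the product. What stands there instead is an open chain: a terminal alkyne joined through C7 to the carbonyl carbon C9, and C9 now carries the aminooxy group through O10. C9 keeps its carbonyl oxygen and its bond to C7. The amino group travels with O10, and the nitrogen-oxygen bond stays as it is. In this drawing the hydrogens sit on the amino nitrogen and on C6, and each stays where it is.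

The second molecule is an open chain from the start. At one end stands C12, a hemiacetal carbon: it carries a methyl group, H12, the hydroxyl oxygen O4 with H4 on it, and the ether oxygen of the chain. At the other end stands C2, the carbon of a carboxylic acid group, with its hydroxyl group and the carbonyl oxygen O11. Between the ether oxygen and C2 sits a carbon with a hydroxyl group and a hydrogen of its own.

The changes all sit at the two ends. H12 passes from C12 to C2: C12-H12 breaks and C2-H12 forms. H4 passes from O4 to O11: O4-H4 breaks and O11-H4 forms. C12-O4 rises to a double bond. C2-O11 drops to a single bond. The reacting atoms C12, H12, C2, O11, H4 and O4 form a ring of six atoms at the transition state. In the product C12 is the carbonyl carbon of an ester group, with O4 as its carbonyl oxygen, and C2 carries the former H12 and two hydroxyl groups. The carboxylic acid group and the hemiacetal are both gone. The methyl group, the ether oxygen and the middle carbon with its hydroxyl group take no part in the changes as drawn.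

Side by side: both drawings start with a carbonyl group and end with an ester-type carbon, a carbonyl carbon with a second oxygen singly bonded to it. The cyclopropenone rebuilds its connections between heavy atoms, and its ring opens up. The hemiacetal keeps every connection between heavy atoms and moves hydrogens. Heavy atoms as drawn: six in the cyclopropenone, nine in the hemiacetal acid.

With the ring opening beside the pair of hydrogen shifts, one or more of the bonds that form or break in the second reaction end at a hydrogen atom, in the first reaction none does; both start from one molecule and end as one; the two are paired because their electronic barriers lie within 5.0 kcal/mol, their heavy atoms within three, they share no molecule and are not of one class.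

Each barrier is counted from the minimum at the reactant end of the path; all stand at ωB97M-V/def2-TZVP on geometries from B3LYP-D3(BJ)/def2-SVP in the gas phase. A frequency calculation at B3LYP-D3(BJ)/def2-SVP gives the zero-point and thermal terms; the temperature is 298.15 K.

The first reaction's barrier in kcal/mol: electronic energy 52.1; with zero-point energy 49.2; enthalpy 49.5; free energy (harmonic, 1 atm) 49.2; free energy (low modes after Grimme, 1 M) 49.2. The second reaction's barrier in kcal/mol: electronic energy 48.3; with zero-point energy 43.0; enthalpy 42.6; free energy (harmonic, 1 atm) 44.2; free energy (low modes after Grimme, 1 M) 43.7.

Moving the standard state from 1 atm to 1 M leaves both free-energy barriers as they are: in each reaction one species goes in and one saddle point comes out. The low modes' treatment after Grimme moves the first reaction's barrier by 0.0 and the second's by -0.5 kcal/mol in the last step, apart from the standard state.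

In electronic energy the first reaction's barrier is the higher by 3.8 kcal/mol, in free energy (low modes after Grimme, 1 M) by 5.5 kcal/mol: the gap has grown by 1.7 kcal/mol. Zero-point energy changes the first reaction's barrier less the second's by +2.4, the step to enthalpy by +0.7, the step to free energy by -1.9 and the last step by +0.5 kcal/mol; a plus raises the first reaction's barrier against the second's. No other step moves the gap as far as zero-point energy does; that step leads in 74 of every 100 pairs of this kind (a hydrogen at the changing bonds in one reaction alone; both from one molecule to one) chosen as this one is, computed alike, in which one step leads at all; what zero-point energy gives, the step to free energy takes back in part. Adding zero-point energy moves the second reaction's barrier by -5.3 and the first reaction's by -2.9 kcal/mol: the second reaction's step is the lower.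

C12-H12 breaks at the hemiacetal carbon, the carbon that carries the methyl group and the hydroxyl oxygen O4.

As drawn, the first reaction starts with three bonds to hydrogen, the second with eight. The first reaction has three modes above 2,500 cm-1 in the reactant and three at the saddle point; the second has eight and six; in both the first count equals the number of bonds to hydrogen atoms; the second reaction has two such modes fewer at its saddle point and two bonds to hydrogen that break, C12-H12 and O4-H4; the first reaction has none fewer and none that breaks. Of the two zero-point steps the modes above 2,500 cm-1 give -0.1 in the first reaction and -9.6 kcal/mol in the second, the lower in the second reaction; all other modes together give -2.8 in the first and +4.3 kcal/mol in the second. In this pair, as in 79 of 100 of its kind, the lower zero-point step is that of the reaction with a hydrogen among the atoms whose bonds form or break; here every pair of the kind is counted, whichever step leads, and only the two zero-point steps are compared. The modes above 2,500 cm-1 are the stretches of the bonds to hydrogen; in the second reaction the two bonds to hydrogen that break have no such stretch at the saddle point, and these stretches' zero-point energy comes off the barrier; all other modes together close again 7.1 kcal/mol of the gap of 9.5 kcal/mol that the modes above 2,500 cm-1 put between the two zero-point steps.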